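The forecaster could see the structures, the bonds that change, the level and the medium. The forecaster could see no number of the calculation. I start from the same drawing: `c1ccc([N-:5][N+:2]#[CH:4])cc1.CC(=O)[C:1]#[CH:3]>>CC(=O)[c:1]1[n:5](-c2ccccc2)[n:2][cH:4][cH:3]1`. As drawn, from left to right, this step is a 1,3-dipolar cycloaddition of a nitrile imine to an alkyne. Partner A is `[CH:4]#[N+:2][N-:5]c1ccccc1`, which bears N2, C4 and N5, and partner B is `[CH:3]#[C:1]C(C)=O`, which bears C1 and C3.

I read the structures. N5 bears the phenyl ring and a formal minus charge. N2 stands between N5 and C4, with a formal plus charge and a triple bond to C4. C1 and C3 share a triple bond. C1 bears the acetyl group and C3 bears a hydrogen. The product holds a ring of five atoms. Two bonds form, C4-C3 and N5-C1.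

Now the forecaster's reasoning, step by step. The forecaster thought the dipole would be very reactive. It thought the bare carbon end would be open to attack. The forecaster judged partner B to be an activated alkyne. With such a pair the barrier should be low. The forecaster expected a strongly exothermic step, since the new ring would replace two pi bonds and the extended dipole. A low barrier and a strongly exothermic step should mean an early transition state with long forming bonds. It expected the main contact between C4 and C3. The forecaster reasoned that N5 would be the weaker nucleophile and that the acetyl group would shield C1, so N5-C1 should be the longer of the two. The forecaster guessed a length for each forming bond and a value for the barrier.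

Now the calculation. I go to the saddle point, which carries a single imaginary frequency of 349i cm-1. The path runs in two stages through a single transition state, with no minimum between them.

I take the carbon-carbon contact. The optimised structure shows C4-C3 at 2.27 Å at the transition state. The forecast of 2.15 Å for C4-C3 turned out 0.12 Å too short, which counts as a hit.

I move to the contact at nitrogen. The second forming bond is N5-C1 at 2.69 Å. The forecast of 2.55 Å for N5-C1 turned out 0.14 Å too short, which counts as a hit.

For scale, I look at the finished ring, with C4-C3 at 1.41 Å at the product end of the path and N5-C1 at 1.38 Å.

Lengths are done, so I turn to the electrons. The bond orders are of Wiberg's kind, in the IAO basis and the charges are IAO charges, at B3LYP-D3(BJ)/def2-SVP. How far have the bonds come? The saddle point holds C4-C3 with a bond order of 0.25 at the transition state and N5-C1 with a bond order of 0.10. The two triple bonds of the drawing appear there as C4-N2 with a bond order of 2.13 and C3-C1 with a bond order of 2.60. I put the new bonds on a scale from start to finish. C4-C3 stands at 17% of its change in bond order. N5-C1 stands at 8% of its change in bond order. Along the path N5-C1 lags behind C4-C3. On average the two forming bonds stand at 12% of their change in bond order at the transition state. The blind forecast that the transition state would be early holds: the saddle point is early.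

The frontier orbitals come next. The gap from the HOMO of partner A to the LUMO of partner B at B3LYP-D3(BJ)/def2-SVP, 4.1 eV, is smaller than the gap from the HOMO of partner B to the LUMO of partner A at B3LYP-D3(BJ)/def2-SVP, 5.9 eV.

Energy remains. Here the level is ωB97M-V/def2-TZVP//B3LYP-D3(BJ)/def2-SVP in the gas phase, energies are told in electronic energy and a barrier is measured from the separated molecules, save where something else is named. For the whole step the calculation gives a reaction energy that comes to -111.9 kcal/mol between the separate, relaxed molecules of the two sides, in electronic energy at ωB97M-V/def2-TZVP//B3LYP-D3(BJ)/def2-SVP in the gas phase.

Now the barrier. One figure is a 2.0 kcal/mol barrier above the separated molecules, in electronic energy at M06-2X/6-311+G(d,p)//B3LYP-D3(BJ)/def2-SVP in the gas phase. The other figure is a 2.9 kcal/mol barrier above the separated molecules, in electronic energy at ωB97M-V/def2-TZVP//B3LYP-D3(BJ)/def2-SVP in the gas phase. The blind forecast of 10.5 kcal/mol for the barrier in electronic energy above the separated molecules at ωB97M-V/def2-TZVP//B3LYP-D3(BJ)/def2-SVP in the gas phase turned out 7.6 kcal/mol too high.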